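Start at the reacting ends of the two molecules. In `CCC[C:6]#[N+:8][S-:1]`, a straight propyl group sits on C6, the carbon end of a three-atom chain. C6 is triple-bonded to N8, which carries the formal positive charge, and N8 is bonded to S1, which carries the formal negative charge and holds no other group. In `c1cc([C:9]#[CH:2])ccn1`, a pyridine ring carries the triple bond C9-C2. C9 is bonded directly to the ring carbon opposite the pyridine nitrogen, and C2 is the open end of the triple bond, with one hydrogen on it. The pyridine nitrogen is away from the atoms that carry labels here. One molecule thus brings three ring atoms to the product, and the other brings two.

The whole change is drawn as `CCC[C:6]#[N+:8][S-:1].c1cc([C:9]#[CH:2])ccn1>>CCC[c:6]1[n:8][s:1][cH:2][c:9]1-c1ccncc1`. Two bonds form in the same step: C6-C9 joins the propyl-bearing carbon to the pyridine-bearing carbon, and S1-C2 closes the ring between the sulfur and the open end of the triple bond. C6-N8 and C9-C2 are drawn as triple bonds in the reactants, and in the product both are bonds of the ring.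

The product is `CCC[c:6]1[n:8][s:1][cH:2][c:9]1-c1ccncc1`, an isothiazole: a five-membered ring of three carbons, one nitrogen and one sulfur. Walking round it from the sulfur, the atoms run S1, N8, C6, C9, C2, and back to S1. The propyl group stays on C6, beside N8. The pyridine ring stays on C9, between C6 and C2, bonded through the same ring carbon as in the reactant. The hydrogen stays on C2, beside S1.

This reaction's class has a card, which rests on 59 reactions of our own computing; each is, as drawn, a 1,3-dipolar cycloaddition of a nitrile sulfide to an alkyne, and has a path that joins its two ends; all of them are computed here along the path that bonds the substituted carbon of the alkyne to the carbon end of the dipole, and vary in the group on the nitrile sulfide's carbon and in the group on the triple bond; the card was counted without this reaction, of which the same holds. A barrier counts from the separated molecules; all energies are electronic, at ωB97M-V/def2-TZVP//B3LYP-D3(BJ)/def2-SVP in the gas phase. The card's median barrier, 6.8 kcal/mol, serves as the estimate for this reaction; eight of ten of the card's barriers lie between 5.0 kcal/mol and 13.3 kcal/mol. How far such an estimate carries, the members show: left out in turn and given the median of the others, they are missed by 3.2 kcal/mol on the mean; for 37% of them the estimate lies within two kcal/mol. For this reaction the calculation gives a barrier of 8.4 kcal/mol. Against the card's middle eight tenths this barrier lies inside the span. The estimate is 1.6 kcal/mol too low; this miss is smaller than the card's mean error, 3.2 kcal/mol. At the saddle point, C6-C9: between 2.31 Å and 2.45 Å in eight of ten of the card's reactions, 2.40 Å in their median, which is the estimate, 2.41 Å in the calculation, 0.01 Å apart; S1-C2: between 2.55 Å and 2.75 Å in eight of ten of the card's reactions, 2.65 Å in their median, which is the estimate, 2.51 Å in the calculation, 0.14 Å apart. Which of the two forming bonds is the longer, the estimate has right: S1-C2. The saddle point is early, judged by how far the bond changes have come.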